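`[H]/N=[CH:9]\[N+:7](=[C:1](C)C)[CH-:5]C`

Student: In this rearrangement the imine carbon seems to hop from nitrogen to the neighbouring carbon; how does that hop look along the path, and how high is the hill?

Tutor: Look at the ring of three atoms in which everything happens: C5, N7 and C9. In the reactant `[H]/N=[CH:9]\[N+:7](=[C:1](C)C)[CH-:5]C` the nitrogen N7 carries a formal positive charge and holds three carbon neighbours. C1 is the carbon with two methyl groups and is drawn with a double bond to N7. C5 is the carbon with a formal negative charge and one methyl group. C9 is the carbon of the group that ends in the N-H bond. In the product `[H]/N=[CH:9]\[CH:5](C)[N:7]=[C:1](C)C` the carbon C9 is attached to C5, and both formal charges are gone. Reading the two drawings side by side, C5-C9 forms and C9-N7 breaks. C5 and N7 are bonded on both sides, so at the saddle point the migrating carbon C9 bridges them and the ring of three closes.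

That leaves several questions open. Where do the atoms stand at a point near the start of the stretch? Where does the transition state lie? Which of the two bonds has come further there? How high is the barrier, and where does the energy stand near the product end?

Two conventions are needed for the answers. On energies, energies are given in electronic energy at B3LYP-D3(BJ)/def2-SVP in the gas phase, unless something else is named, and a barrier is counted from the minimum at the reactant end of the path. On the electronic bookkeeping, by bond order is meant the Wiberg bond order in the IAO basis, by charge the IAO charge.

Now walk the path from the reactant end, with your eye on the gap between C5 and C9 and on the bond that still holds C9 to N7. The calculation finds that at 26% of the stretch of the path in which the bonds change the electronic energy at B3LYP-D3(BJ)/def2-SVP in the gas phase is 11.5 kcal/mol above the minimum at the reactant end of the path, with C5-C9 at 2.21 Å (bond order 0.14), C9-N7 at 1.48 Å (0.89).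

Next, look for the saddle point itself. On its location, the transition state lies at 51% of the stretch of the path in which the bonds change. As for the two bonds there, C5-C9 is further along than C9-N7 at the transition state. Is there any resting place on the way? In the computed profile the path has a single stage.

How high is the top? The path's own summit corresponds to a 21.4 kcal/mol barrier in electronic energy above the minimum at the reactant end of the path at B3LYP-D3(BJ)/def2-SVP in the gas phase. A single-point energy on the same geometries yields a 19.7 kcal/mol barrier in electronic energy above the minimum at the reactant end of the path at ωB97M-V/def2-TZVP//B3LYP-D3(BJ)/def2-SVP in the gas phase.

Finally, go on toward the product end and watch the same two distances once again, now with C9 attached to its new partner. There at 97% of the stretch of the path in which the bonds change the electronic energy at B3LYP-D3(BJ)/def2-SVP in the gas phase is 14.2 kcal/mol below the minimum at the reactant end of the path, with C5-C9 at 1.56 Å (bond order 0.92), C9-N7 at 2.12 Å (0.07).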